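`C[C:1](=O)[C@@H:5](C)[C:2](N)=[C:9](C)C`

Four carbon atoms make up the ring in which the bonds change at the saddle point: C1, C5, C2 and C9. C1 is the carbonyl carbon of an acetyl group. In the starting material `C[C:1](=O)[C@@H:5](C)[C:2](N)=[C:9](C)C` it hangs on C5, which also carries a methyl group and a hydrogen. C5 is joined to C2, the carbon that bears the amino group, and C2 is double-bonded to C9 with its two methyl groups.

The product `C[C:1](=O)[C:9](C)(C)/[C:2](N)=[CH:5]/C` has the acetyl group at the other end of this three-carbon chain. C5-C1 breaks. C1-C9 forms. C5-C2 rises to a double bond. C2-C9 drops to a single bond. The acetyl group has moved across, and the double bond next to the amino carbon has changed sides. C9 ends up with four carbon neighbours, and C5 keeps its hydrogen and its methyl group on the new double bond.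

The saddle point and the minima on both sides of it were optimised at B3LYP-D3(BJ)/def2-SVP in the gas phase. The two other levels are single points on those structures.

A chemist who reads a barrier in a paper reads it at some level. How high is the climb for this acetyl shift? By how much does the number differ when the same structures are taken to the two other levels? One convention comes before any energy: unless something else is named, an energy here is an electronic energy at B3LYP-D3(BJ)/def2-SVP in the gas phase, and a barrier is counted from the minimum at the reactant end of the path.

The shifts come ahead of the barriers themselves. For the level that shares the basis set of the geometry, set against B3LYP-D3(BJ)/def2-SVP, B3LYP/def2-SVP//B3LYP-D3(BJ)/def2-SVP moves the barrier, counted from the minimum at the reactant end of the path, by 0.8 kcal/mol, which counts as about the same, both in electronic energy in the gas phase. For the remaining level, set against B3LYP-D3(BJ)/def2-SVP, M06-2X/def2-TZVP//B3LYP-D3(BJ)/def2-SVP raises the barrier, counted from the minimum at the reactant end of the path, by 1.8 kcal/mol, both in electronic energy in the gas phase.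

Now the barriers, with the geometry's own level at the head and the two others in the order just used: the barrier in electronic energy above the minimum at the reactant end of the path in the gas phase, always with the saddle point and the minima on both sides as optimised at B3LYP-D3(BJ)/def2-SVP, comes to 46.3 kcal/mol at B3LYP-D3(BJ)/def2-SVP, 47.1 kcal/mol at B3LYP/def2-SVP and 48.1 kcal/mol at M06-2X/def2-TZVP.

What is left is the energy balance between the two ends of the path, taken level by level in that same order. For the geometry's own level the calculation finds a reaction energy in electronic energy between the minima at the two ends of the path at B3LYP-D3(BJ)/def2-SVP in the gas phase that comes to -0.8 kcal/mol. The single points with the shared basis set yield a reaction energy in electronic energy between the minima at the two ends of the path at B3LYP/def2-SVP//B3LYP-D3(BJ)/def2-SVP in the gas phase that comes to -0.1 kcal/mol. The remaining level has a reaction energy in electronic energy between the minima at the two ends of the path at M06-2X/def2-TZVP//B3LYP-D3(BJ)/def2-SVP in the gas phase that comes to -1.3 kcal/mol.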